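The 3-methoxyphenyl member: `COc1cccc([C:5](=[O:3])[CH:6]=[C:9]=[O:10])c1.CO[C:1]#[CH:8]>>COc1cccc(-[c:5]2[o:3][c:1](OC)[cH:8][c:9](=[O:10])[cH:6]2)c1`. The pentafluorophenyl member: `Fc1c(F)c(F)c([C:5]([CH:6]=[C:9]=[O:10])=[O:3])c(F)c1F.CO[C:1]#[CH:8]>>CO[c:1]1[o:3][c:5](-c2c(F)c(F)c(F)c(F)c2F)[cH:6][c:9](=[O:10])[cH:8]1`. The pair shown is made of two reactions of a single class: from left to right as drawn, a [4+2] cycloaddition of an alpha-oxoketene with an alkyne to a 4H-pyran-4-one each time.

One group changes between the two structures: the aryl ring on C5, a 3-methoxyphenyl ring in the 3-methoxyphenyl member and a pentafluorophenyl ring in the pentafluorophenyl member. Everything else in these notes goes for both members. Left-hand side: two molecules. One is the alpha-oxoketene, where C5 carries the aryl ring, a double bond to O3 and a single bond to C6, and C6 is double-bonded to C9, which is double-bonded to O10. The other is the alkyne, with C1 carrying a methoxy group and C8 carrying a hydrogen. Right-hand side: one molecule, built around a single six-membered ring with one oxygen in it. Going round that ring: O3, C1, C8, C9, C6, C5, and back to O3. New bonds on the right: O3-C1 and C9-C8. No bond is gone outright. O3-C5 drops to a single bond, C6-C9 drops to a single bond, C5-C6 rises to a double bond, and C1-C8, triple on the left, is a double bond on the right. Position of the changed group: on both sides the aryl ring sits directly on C5, an atom whose bonds change. C5 is itself no end of a new bond; its neighbour O3 is. The methoxy group or the fluorines of that ring lie further off.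

Two reaction energies within 1.0 kcal/mol of each other are too close to call; otherwise the more negative one is named as the lower; the level B3LYP-D3(BJ)/def2-SVP and electronic energy are common to the four reaction energies; reactants and products keep their gas-phase structures, and the solvent model is applied to these in a single-point calculation; right-hand side less left-hand side, taken between the separate, relaxed molecules of the two sides: that is either member's reaction energy. In the gas phase the 3-methoxyphenyl member shows a reaction energy of -73.8 kcal/mol, the pentafluorophenyl member one of -75.9 kcal/mol: the pentafluorophenyl member is lower in reaction energy by 2.1 kcal/mol. In a conductor-like polarizable continuum model of acetonitrile the reaction energy of the 3-methoxyphenyl member is -74.0 kcal/mol and that of the pentafluorophenyl member -75.6 kcal/mol, so that the pentafluorophenyl member lies 1.6 kcal/mol lower. The pentafluorophenyl member's reaction energy less the 3-methoxyphenyl member's equals the energy of an exchange on paper, in which the pentafluorophenyl member's reaction runs forwards and the 3-methoxyphenyl member's backwards. The shifts from the gas phase to the conductor-like model of acetonitrile are -0.2 kcal/mol (the 3-methoxyphenyl member) and +0.3 kcal/mol (the pentafluorophenyl member); that takes the difference from -2.1 kcal/mol to -1.6 kcal/mol: a change of 0.5 kcal/mol. For this class the count runs over 333 pairs, which draw on 229 reactions: one reaction energy shifts by 0.9 kcal/mol and a pair's difference by 0.4 kcal/mol (median sizes); in eight pairs out of ten the difference changes by 1.1 kcal/mol at most; ranking is possible in the gas phase for 217 pairs: in the conductor-like model of acetonitrile the ranking comes out the same in 196, opposite in 1, too close to call in 20; that count includes this pair. On a further pair from this class, the difference in the conductor-like model of acetonitrile can be put equal to the one in the gas phase, a rule that is off by 1.1 kcal/mol or less eight times out of ten; the ranking is kept in 196 of 217 ranked pairs; the 0.4 kcal/mol of a difference compares with 0.9 kcal/mol for a reaction energy on its own: at least double; the counts compare one setting with the other and give no verdict on the continuum model. The rule, applied to this pair, misses by 0.5 kcal/mol, within the 1.1 kcal/mol allowed; and the pentafluorophenyl member keeps the lower reaction energy from the gas phase to the conductor-like model of acetonitrile.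

How often such an estimate holds was counted on some computed cases of the class; for further cases it may hold less often.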